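Bonds to make in `C/[CH:5]=[CH:3]/[CH:8]=[CH2:6].C1CC([CH:7]=[O:4])C1>>C[C@@H:5]1[CH:3]=[CH:8][CH2:6][O:4][C@@H:7]1C1CCC1`: C5-C7 and C6-O4. No bond is lost outright. The diene `[CH2:6]=[CH:8]/[CH:3]=[CH:5]/C` has a methyl group on C5 and a methylene end at C6, and the partner `[O:4]=[CH:7]C1CCC1` has a cyclobutyl ring on C7, the carbon of its carbonyl group. C7-O4 drops to a single bond. C5-C3 and C8-C6 each drop to a single bond, and C3-C8 rises to a double bond. The product `C[C@@H:5]1[CH:3]=[CH:8][CH2:6][O:4][C@@H:7]1C1CCC1` has a six-membered ring made of C5, C3, C8, C6, O4 and C7, with the methyl group on C5 and the cyclobutyl ring on C7.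

As drawn, from left to right, this step is a hetero-Diels-Alder reaction of a diene with a heterodienophile.

The saddle point and the minima on both sides were optimised at B3LYP-D3(BJ)/def2-SVP in gas phase. At the saddle point the reacting atoms form a ring of six atoms, and the shape is endo, with cyclobutyl as the reference group. Every other level in these notes is a single point on those structures. How high is the barrier at the level of the geometry? How much energy separates the two sides? What does each of the other levels give for these two quantities, and how large is each shift in the barrier?

Unless the sentence names something else, read every energy as electronic energy at B3LYP-D3(BJ)/def2-SVP in the gas phase and every barrier as measured from the separated molecules.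

For the climb, the calculation gives a barrier that comes to 20.7 kcal/mol above the separated molecules, in electronic energy at B3LYP-D3(BJ)/def2-SVP in the gas phase. Between reactants and product stands a reaction energy of -24.3 kcal/mol between the separate, relaxed molecules of the two sides, in electronic energy at B3LYP-D3(BJ)/def2-SVP in the gas phase.

At the next single point, on the same structures, the climb comes out as a barrier that comes to 24.3 kcal/mol above the separated molecules, in electronic energy at M06-2X/6-311+G(d,p)//B3LYP-D3(BJ)/def2-SVP in the gas phase. In electronic energy in the gas phase, the change from B3LYP-D3(BJ)/def2-SVP to M06-2X/6-311+G(d,p)//B3LYP-D3(BJ)/def2-SVP raises the barrier, counted from the separated molecules, by 3.6 kcal/mol. For the two sides, I note a reaction energy of -26.8 kcal/mol between the separate, relaxed molecules of the two sides, in electronic energy at M06-2X/6-311+G(d,p)//B3LYP-D3(BJ)/def2-SVP in the gas phase.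

Same functional, other basis set: here the computed climb is a barrier that comes to 25.6 kcal/mol above the separated molecules, in electronic energy at M06-2X/def2-TZVP//B3LYP-D3(BJ)/def2-SVP in the gas phase. In electronic energy in the gas phase, the change from B3LYP-D3(BJ)/def2-SVP to M06-2X/def2-TZVP//B3LYP-D3(BJ)/def2-SVP raises the barrier, counted from the separated molecules, by 4.9 kcal/mol. The two sides now stand apart by a reaction energy of -25.6 kcal/mol between the separate, relaxed molecules of the two sides, in electronic energy at M06-2X/def2-TZVP//B3LYP-D3(BJ)/def2-SVP in the gas phase.

Now the other functional, back with the basis set of the first single point: the saddle point gets a barrier that comes to 26.0 kcal/mol above the separated molecules, in electronic energy at ωB97X-D/6-311+G(d,p)//B3LYP-D3(BJ)/def2-SVP in the gas phase. In electronic energy in the gas phase, the change from B3LYP-D3(BJ)/def2-SVP to ωB97X-D/6-311+G(d,p)//B3LYP-D3(BJ)/def2-SVP raises the barrier, counted from the separated molecules, by 5.3 kcal/mol. For the overall step, write down a reaction energy of -24.7 kcal/mol between the separate, relaxed molecules of the two sides, in electronic energy at ωB97X-D/6-311+G(d,p)//B3LYP-D3(BJ)/def2-SVP in the gas phase.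

Last entry in my notes: the climb here is a barrier that comes to 27.4 kcal/mol above the separated molecules, in electronic energy at ωB97X-D/def2-TZVP//B3LYP-D3(BJ)/def2-SVP in the gas phase. In electronic energy in the gas phase, the change from B3LYP-D3(BJ)/def2-SVP to ωB97X-D/def2-TZVP//B3LYP-D3(BJ)/def2-SVP raises the barrier, counted from the separated molecules, by 6.7 kcal/mol. The overall step closes the list with a reaction energy of -23.6 kcal/mol between the separate, relaxed molecules of the two sides, in electronic energy at ωB97X-D/def2-TZVP//B3LYP-D3(BJ)/def2-SVP in the gas phase.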